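The forecaster saw the structures and the bonds that change. It saw no number of the calculation. The step as drawn is `COc1ccccc1[S@@+:6]([CH2-:7])[CH2:5][CH3:2]>>COc1ccccc1[S:6][CH3:7].[CH2:5]=[CH2:2]`.

As drawn, from left to right, this step is an alpha',beta elimination of a free sulfonium ylide over five centres, the ylide carbon taking the beta hydrogen, giving an alkene and a sulfide.

S6 carries the aryl ring with its ortho methoxy group, the negatively charged carbon C7 and the ethyl chain through C5. H2 is bonded to C2, the end carbon of that chain. In the drawing, H2-C7 forms, H2-C2 and C5-S6 break, and C2-C5 rises to a double bond.

What should the step cost? The forecaster pictured the ylide as a high-energy species and the products as much lower in energy. It reasoned that a strongly exothermic step with a very basic internal carbon should keep the barrier in check. It thought that an eclipsed geometry around C5-C2 and a bent approach of C7 to H2 would cost something. It judged that these two effects would have to be balanced in its figure for the barrier.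

What should the transition state look like? The forecaster reasoned that a very strong base would carry proton transfer ahead of carbon-sulfur cleavage. It expected H2-C7 to be well on its way to forming. It expected C5-S6 to be stretched and only partly broken. The forecaster concluded that an advanced proton transfer beside a partial cleavage would make the transition state central.

How high is the climb? The setting, unless another is named: electronic energy, M06-2X/def2-TZVP//B3LYP-D3(BJ)/def2-SVP, the gas phase, with a barrier measured from the reactant at its lowest located minimum. The calculation finds a barrier that comes to 20.2 kcal/mol in electronic energy above the reactant at its lowest located minimum at M06-2X/def2-TZVP//B3LYP-D3(BJ)/def2-SVP in the gas phase. The blind forecast of 23.0 kcal/mol for the barrier in electronic energy above the reactant at its lowest located minimum at M06-2X/def2-TZVP//B3LYP-D3(BJ)/def2-SVP in the gas phase lies 2.8 kcal/mol over the calculated value. The overall step comes with a reaction energy of -26.3 kcal/mol in electronic energy between the separate, relaxed molecules of the two sides at M06-2X/def2-TZVP//B3LYP-D3(BJ)/def2-SVP in the gas phase.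

Where is H2 at the saddle point? Its contact with the ylide carbon appears as H2-C7 measuring 1.68 Å at the transition state. The forecast of 1.40 Å for H2-C7 is 0.28 Å shorter than the calculated value. The same pair in the sulfide has H2-C7 measuring 1.10 Å at the product end of the path. The bond that H2 leaves shows H2-C2 measuring 1.10 Å at the reactant end of the path and H2-C2 measuring 1.23 Å at the transition state. H2-C7 at the transition state, 1.68 Å, is longer than H2-C2, 1.23 Å.

What happens at sulfur? The optimised structures show C5-S6 measuring 1.85 Å at the reactant end of the path and C5-S6 measuring 2.35 Å at the transition state. The forecast of 2.25 Å for C5-S6 is 0.10 Å shorter than the calculated value and counts as a hit. The four atoms of the ethyl end and sulfur define an angle H2-C2-C5-S6 of 1° at the transition state.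

What do the electrons show? Charges are IAO charges and bond orders are Wiberg bond orders in the IAO basis, at B3LYP-D3(BJ)/def2-SVP. At sulfur the calculation has a charge of 0.75 e on S6 at the reactant end of the path and a charge of 0.50 e on S6 at the transition state. The ylide carbon carries a charge of -0.81 e on C7 at the reactant end of the path and a charge of -0.64 e on C7 at the transition state.

How far has each bond come? The saddle point has H2-C7 with a bond order of 0.28, H2-C2 with a bond order of 0.66 and C5-S6 with a bond order of 0.41. The two ethyl carbons show C2-C5 with a bond order of 1.28. H2-C7 has made 30% of its change in bond order, and H2-C2 has made 31% of its change in bond order. At the transition state, H2-C2 and H2-C7 are about equally far along. C5-S6 has made 54% of its change in bond order at the transition state, and at the transition state, C5-S6 is further along than H2-C2. The forecast that proton transfer would run ahead of carbon-sulfur cleavage does not hold. The step has a synchronicity of 0.80 at the transition state. On average the three forming and breaking bonds stand at 38% of their change in bond order at the transition state. The blind forecast that the transition state would be central does not hold: the transition state is early.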